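The groups on and next to the reacting atoms can be read off the step as drawn: `CC(C)/[CH:9]=[N+:8](/C)[CH2-:1].C[C:3]#[CH:7]>>CC(C)[C@@H:9]1[N:8](C)[CH2:1][CH:7]=[C:3]1C`. As drawn, from left to right, this step is a 1,3-dipolar cycloaddition of an azomethine ylide to an alkyne. The ylide `[CH2-:1]/[N+:8](C)=[CH:9]\C(C)C` holds its reacting unit in three atoms, C9, N8 and C1. C9 carries one hydrogen and an isopropyl group and is double-bonded to N8; N8 carries a methyl group and the formal positive charge; C1 is a methylene end with the formal negative charge. The alkyne `[CH:7]#[C:3]C` is propyne: C3 bears a methyl group, and C7 is the terminal carbon, with one hydrogen. The product `C[C:3]1=[CH:7][CH2:1][N:8](C)[C@H:9]1C(C)C` is a ring of five atoms, built from these three atoms of the ylide and both alkyne carbons, and it has no formal charges. Two bonds form, C9-C3 and C1-C7. C9-C3 links the isopropyl-bearing carbon to the methyl-bearing alkyne carbon, and C1-C7 links the methylene end to the terminal alkyne carbon. No bond is lost outright. C9-N8 drops to a single bond, and the triple bond C3-C7 becomes a double bond. C9, now bonded to N8, C3, its hydrogen and its isopropyl group, is a stereocentre, and the product is drawn as one configuration of it. Both levels are run on one set of geometries, from B3LYP-D3(BJ)/def2-SVP; by reaction energy is meant the difference between the separate, relaxed molecules of the two sides; the comparison is of electronic energies in the gas phase. From B3LYP-D3(BJ)/def2-SVP to B3LYP-D3(BJ)/def2-TZVP this step's reaction energy goes from -84.4 kcal/mol to -76.2 kcal/mol: the reaction energy shifts by +8.2 kcal/mol. Over 482 counted steps of this class, the median shift is +7.2 kcal/mol, with eight of ten between +5.8 kcal/mol and +8.2 kcal/mol; this step is among those counted and lies at the upper end of that span. For a further step of this class, add 7.2 kcal/mol to the value at B3LYP-D3(BJ)/def2-SVP, and the result estimates that step's reaction energy at B3LYP-D3(BJ)/def2-TZVP; 1.4 kcal/mol is the margin, as far as that span reaches from the median; that margin is on the change of level alone. For this step the rule yields -84.4 kcal/mol plus 7.2 kcal/mol, that is -77.2 kcal/mol; at B3LYP-D3(BJ)/def2-TZVP the calculation gives -76.2 kcal/mol, 1.0 kcal/mol away, inside the margin.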